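`COc1ccccc1[N+:7]([BH-:9](C)C)=[CH2:1]>>COc1ccccc1[N:7]([B:9](C)C)[CH3:1]`

`C[BH-:9](C)[N+:7](c1cccc(Cl)c1)=[CH2:1]>>C[B:9](C)[N:7](c1cccc(Cl)c1)[CH3:1]`

Read from left to right, both reactions drawn here are of one class: each is a hydride shift from boron to carbon in the Lewis adduct of a borane and an imine.

The reacting core is the same in both reactions: N7 carries a double bond to the methylene carbon C1 and a single bond to the boron atom B9, and B9 bears two methyl groups and the hydrogen H9. As drawn, N7 has a formal positive charge and B9 a formal negative charge. In the 2-methoxyphenyl member and the 3-chlorophenyl member alike, the H9-C1 bond forms, the B9-H9 bond breaks, and C1-N7 drops to a single bond. B9-N7 is drawn single on both sides. The one group that differs is the aryl ring on N7, an atom that neither gains nor loses a neighbour and stands next to both C1 and B9. In the 2-methoxyphenyl member the ring carries a methoxy group on the carbon adjacent to the ring carbon bonded to N7; in the 3-chlorophenyl member it carries a chlorine atom one position along, meta to N7. Each product is a neutral molecule with no formal charges: C1 is now a methyl group on N7, B9 is three-coordinate with its two methyl groups, and the aryl ring remains on N7.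

The energies in both media rest on the geometries optimised in the gas phase; the two barriers have the same kind of zero: the reactant at its lowest located minimum; at 1.0 kcal/mol or less a gap counts as too close to call; the numbers compared are electronic energies at B3LYP-D3(BJ)/def2-SVP. In the gas phase the barrier is 25.8 kcal/mol for the 2-methoxyphenyl member and 24.6 kcal/mol for the 3-chlorophenyl member; the 3-chlorophenyl member's is the lower by 1.2 kcal/mol. The barriers in a conductor-like polarizable continuum model of acetonitrile are 27.1 kcal/mol for the 2-methoxyphenyl member and 26.6 kcal/mol for the 3-chlorophenyl member: the two lie 0.5 kcal/mol apart, too close to call. Going from the gas phase to the conductor-like model of acetonitrile, the barrier of the 2-methoxyphenyl member moves by +1.3 kcal/mol, that of the 3-chlorophenyl member by +2.0 kcal/mol; the gap, the 3-chlorophenyl member's barrier less the 2-methoxyphenyl member's, goes from -1.2 kcal/mol to -0.5 kcal/mol: a move of 0.7 kcal/mol. For the 115 pairs counted in this class, which 80 reactions make up, 2.7 kcal/mol is the median size of a barrier's move and 0.5 kcal/mol that of a gap's; eight of ten gaps move by 1.0 kcal/mol or less; the order that is called in the gas phase, in 75 pairs, stands in the conductor-like model of acetonitrile in 65, is turned round in none and is too close to call in 10; the count takes in this pair too. As for a further pair of this class, the gap in the gas phase carries over to the conductor-like model of acetonitrile as it is, within 1.0 kcal/mol in eight cases of ten; the barriers themselves move at least twice as far: 2.7 kcal/mol in the median against 0.5 kcal/mol; these numbers are on the change of medium alone, not on how true the continuum model is. Worked on this pair: a move of 0.7 kcal/mol, within the allowance of 1.0 kcal/mol; the 3-chlorophenyl member has the lower barrier in the gas phase; in the conductor-like model of acetonitrile the two are too close to call.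

How often such an estimate holds was counted on some computed cases of the class; for further cases it may hold less often.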